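`C[N:5]=[N+:4]=[N-:3].COC[C:9]1=[CH:8]CCC1`

We start with the ring of five atoms in which the bonds change: N3, N4 and N5 from the azide, C8 and C9 from the alkene. Here is what we have on the board: `C[N:5]=[N+:4]=[N-:3].COC[C:9]1=[CH:8]CCC1>>COC[C@:9]12CCC[C@H:8]1[N:3]=[N:4][N:5]2C`. As drawn, from left to right, this step is a 1,3-dipolar cycloaddition of an azide to an alkene.

Take the partners one at a time. In `C[N:5]=[N+:4]=[N-:3]` the chain of three nitrogens runs from N5, which carries the methyl group, through the formally positive N4 to the formally negative N3. In `COC[C:9]1=[CH:8]CCC1` the double bond C9-C8 stands in a carbon ring of five atoms; C9 carries the methoxymethyl group and C8 carries one hydrogen. Two bonds form in the drawing: N5-C9 joins the methylated nitrogen to the substituted carbon, and N3-C8 joins the terminal nitrogen to the carbon with the hydrogen. C9-C8 drops to a single bond, and N5-N4 drops to a single bond. The product, `COC[C@:9]12CCC[C@H:8]1[N:3]=[N:4][N:5]2C`, holds a new ring of five atoms, N3, N4, N5, C9 and C8, fused to the carbon ring along the bond between C8 and C9, with a double bond between N3 and N4.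

To follow this along the path we fix our conventions: what follows is electronic energy at B3LYP-D3(BJ)/def2-SVP in the gas phase, with each barrier counted from the complex of the two partners, wherever nothing else is named. And for the bonds, by bond order is meant the Wiberg bond order in the IAO basis, by charge the IAO charge.

We keep our eyes on N5-C9 and N3-C8: at 3% of the stretch of the path in which the bonds change, the electronic energy at B3LYP-D3(BJ)/def2-SVP in the gas phase is 9.8 kcal/mol above the complex of the two partners, with N5-C9 at 2.52 Å (bond order 0.06), N3-C8 at 2.57 Å (0.06).

Where, along N5-C9 and N3-C8, does the transition state lie? The transition state is reached at 40% of the stretch of the path in which the bonds change.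

How high is the transition state with its bonds N5-C9 and N3-C8? The ring of N3, N4, N5, C9 and C8 stands at a barrier of 17.2 kcal/mol in electronic energy above the complex of the two partners at B3LYP-D3(BJ)/def2-SVP in the gas phase. For the same ring, right beside it, we set a barrier of 21.9 kcal/mol in electronic energy above the complex of the two partners at ωB97M-V/def2-TZVP//B3LYP-D3(BJ)/def2-SVP in the gas phase.

How far have N5-C9 and N3-C8 come at the transition state? At the transition state the two forming bonds stand, on average, at 32% of their change in bond order; under 40% counts as early and over 60% as late, so it is early; the per cent of the stretch measures something else, the place on the way. Along the path the bonds change in one stage.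

Now we read N5-C9 and N3-C8 once more: at 40% of the stretch of the path in which the bonds change, the electronic energy at B3LYP-D3(BJ)/def2-SVP in the gas phase is 17.2 kcal/mol above the complex of the two partners, with N5-C9 at 2.20 Å (bond order 0.28), N3-C8 at 2.15 Å (0.35).

The path goes on beyond the point at 40% of that stretch: the energy there is still 42.0 kcal/mol above the minimum at the product end of the path. The step carries a reaction energy that comes to -24.8 kcal/mol in electronic energy between the minima at the two ends of the path at B3LYP-D3(BJ)/def2-SVP in the gas phase.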